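`CC(C)(C)OC(=O)[CH:8]=[N+:1]=[N-:9].c1coc([C:6]#[CH:4])n1`

The ring first. Five atoms close it: C8, N1, N9, C6 and C4. The step as drawn is `CC(C)(C)OC(=O)[CH:8]=[N+:1]=[N-:9].c1coc([C:6]#[CH:4])n1>>CC(C)(C)OC(=O)[C@H:8]1[N:1]=[N:9][C:6](c2ncco2)=[CH:4]1`. The step drawn here, read from left to right, is a 1,3-dipolar cycloaddition of a diazo compound to an alkyne.

I read the left side. C8 carries the ester group and one hydrogen. It is bonded to N1, and N1 is bonded to the terminal N9. C4 and C6 are the two alkyne carbons. C4 bears a hydrogen. C6 bears the five-membered ring with its oxygen and nitrogen.

Now the right side. C8-C4 is a new bond. N9-C6 is a new bond. Two bonds form. C8-N1 drops to a single bond. C4-C6 is drawn triple on the left and double on the right.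

That settles the structures. The open matters are numbers. How high is the saddle point? Which number do I call the barrier? How far does that number move when I change the kind of energy? How far does it move when I change the level on the same geometries? I take them in that order.

I fix my convention now. Here the level is ωB97M-V/def2-TZVP//B3LYP-D3(BJ)/def2-SVP in the gas phase, energies are told in electronic energy and a barrier is measured from the separated molecules, save where something else is named. On that footing, the calculation finds a barrier that comes to 17.1 kcal/mol above the separated molecules, in electronic energy at ωB97M-V/def2-TZVP//B3LYP-D3(BJ)/def2-SVP in the gas phase.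

Now the kinds of energy, one at a time. Zero-point energy comes in, and I write down a barrier that comes to 17.9 kcal/mol above the separated molecules, in electronic energy with zero-point energy at ωB97M-V/def2-TZVP//B3LYP-D3(BJ)/def2-SVP in the gas phase. Enthalpy is next, and I have a barrier that comes to 17.6 kcal/mol above the separated molecules, in enthalpy at ωB97M-V/def2-TZVP//B3LYP-D3(BJ)/def2-SVP in the gas phase.

The free energy of activation is the difference in free energy between the saddle point and the separated molecules. This kind gives a barrier that comes to 30.1 kcal/mol above the separated molecules, in free energy (harmonic, 1 atm) at ωB97M-V/def2-TZVP//B3LYP-D3(BJ)/def2-SVP in the gas phase. I change the treatment of the low modes and note a barrier that comes to 31.6 kcal/mol above the separated molecules, in free energy (low modes after Grimme, 1 atm) at ωB97M-V/def2-TZVP//B3LYP-D3(BJ)/def2-SVP in the gas phase. Then comes the standard state. I move to a barrier that comes to 29.7 kcal/mol above the separated molecules, in free energy (low modes after Grimme, 1 M) at ωB97M-V/def2-TZVP//B3LYP-D3(BJ)/def2-SVP in the gas phase. Its harmonic counterpart is a barrier that comes to 28.2 kcal/mol above the separated molecules, in free energy (harmonic, 1 M) at ωB97M-V/def2-TZVP//B3LYP-D3(BJ)/def2-SVP in the gas phase.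

Next I keep the geometries and turn to the level. With the saddle point and the minima on both sides kept as optimised at B3LYP-D3(BJ)/def2-SVP, the barrier in electronic energy above the separated molecules in the gas phase comes to 12.6 kcal/mol at B3LYP-D3(BJ)/def2-SVP, 16.2 kcal/mol at B3LYP-D3(BJ)/def2-TZVP, 17.3 kcal/mol at M06-2X/6-311+G(d,p), 11.7 kcal/mol at PBE0-D3(BJ)/def2-SVP and 17.1 kcal/mol at ωB97M-V/def2-TZVP. I hold each one against the level of the geometries, one shift at a time. With B3LYP-D3(BJ)/def2-SVP as the reference, B3LYP-D3(BJ)/def2-TZVP//B3LYP-D3(BJ)/def2-SVP gives a barrier, counted from the separated molecules, that is 3.6 kcal/mol higher, in electronic energy in the gas phase. I go on to the next. With B3LYP-D3(BJ)/def2-SVP as the reference, M06-2X/6-311+G(d,p)//B3LYP-D3(BJ)/def2-SVP gives a barrier, counted from the separated molecules, that is 4.7 kcal/mol higher, in electronic energy in the gas phase. One remains. With B3LYP-D3(BJ)/def2-SVP as the reference, PBE0-D3(BJ)/def2-SVP//B3LYP-D3(BJ)/def2-SVP moves the barrier, counted from the separated molecules, by no more than 0.9 kcal/mol, in electronic energy in the gas phase: the two values count as about the same.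

Where does the step lead? The path carries a -38.7 kcal/mol reaction energy between the minima at the two ends of the path, in electronic energy at B3LYP-D3(BJ)/def2-SVP in the gas phase. It ends with a -44.1 kcal/mol reaction energy between the minima at the two ends of the path, in electronic energy at ωB97M-V/def2-TZVP//B3LYP-D3(BJ)/def2-SVP in the gas phase.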